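`CC(C)(C)[N:5]=[N+:7]=[N-:1].C[C:3]#[C:2]Br`

The ring to keep in view has five atoms: N5, N7 and N1 of the azide, then C3 and C2 of the alkyne. The tert-butyl member is drawn as `CC(C)(C)[N:5]=[N+:7]=[N-:1].C[C:3]#[C:2]Br>>CC(C)(C)[n:5]1[n:7][n:1][c:3](C)[c:2]1Br`. The benzyl member starts from `[N-:1]=[N+:7]=[N:5]Cc1ccccc1`, meets the same partner `C[C:3]#[C:2]Br` and ends at `C[c:3]1[n:1][n:7][n:5](Cc2ccccc2)[c:2]1Br`. Two bonds form in each, N5-C2 and N1-C3, and the ring closes with bromine on C2 and methyl on C3.

One thing is swapped: the group on N5, tert-butyl in one member and benzyl in the other. N5 gains a bond in this step, and the swapped group is attached directly to it. Everything else, the alkyne included, stays as drawn.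

What does the swap do to the barrier? Does N5-C2, the bond at the changed atom, differ between the two transition states? Does N1-C3, at the other end of the azide, differ too? And how do the two new bonds stand relative to each other within each member?

Convention for everything below: energies are given in electronic energy at ωB97M-V/def2-TZVP//B3LYP-D3(BJ)/def2-SVP in the gas phase and a barrier is counted from the separated molecules, unless something else is named. The barrier comes up for inspection now. In the calculation, going from the tert-butyl member to the benzyl member lowers the barrier in electronic energy above the separated molecules at ωB97M-V/def2-TZVP//B3LYP-D3(BJ)/def2-SVP in the gas phase by 2.6 kcal/mol, from 22.1 kcal/mol to 19.5 kcal/mol.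

Now the transition states, one bond at a time. A note for reading progress along bonds: the charges are IAO charges and the bond orders are of Wiberg's kind, in the IAO basis, at B3LYP-D3(BJ)/def2-SVP. Start at the changed atom: N5-C2 at the transition state of the benzyl member, 2.18 Å, is shorter than that bond at the transition state of the tert-butyl member, 2.25 Å. Then the other end of the azide: N1-C3 at the transition state of the tert-butyl member, 2.15 Å, is shorter than that bond at the transition state of the benzyl member, 2.25 Å.

Next, the two new bonds against each other, one member and then the other. N5-C2 at the transition state of the tert-butyl member, 2.25 Å, is longer than N1-C3, 2.15 Å. In terms of progress, N1-C3 and N5-C2 are about equally far along at the transition state of the tert-butyl member. Over to the second pair of distances: N5-C2 at the transition state of the benzyl member, 2.18 Å, is shorter than N1-C3, 2.25 Å. Progress again: at the transition state of the benzyl member, N5-C2 and N1-C3 are about equally far along.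

How far along the path do the two saddle points sit? The transition state is early in both members. Do the four atoms that gain bonds, N5, N1, C2 and C3, differ in charge? In the calculation, the two members are about the same in the charge on N5, the charge on N1, the charge on C2 and the charge on C3, all at the transition state.

Where the step ends is the remaining comparison: the reaction energy in electronic energy between the separate, relaxed molecules of the two sides at ωB97M-V/def2-TZVP//B3LYP-D3(BJ)/def2-SVP in the gas phase for the benzyl member, -78.1 kcal/mol, is lower than that for the tert-butyl member, -73.9 kcal/mol. For a second view of the barrier, the barrier in electronic energy above the separated molecules at B3LYP-D3(BJ)/def2-SVP in the gas phase for the tert-butyl member, 16.3 kcal/mol, is higher than that for the benzyl member, 13.8 kcal/mol.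

Which distance at the transition state goes with the barrier in this pair?

In this pair the lower barrier in electronic energy above the separated molecules at ωB97M-V/def2-TZVP//B3LYP-D3(BJ)/def2-SVP in the gas phase goes with the shorter N5-C2 distance at the transition state.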